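Begin with the forecaster's view. It could see the two structures, the bonds that change, the level, the medium and what was being asked. It could see no number from the calculation: no energy, no distance, no bond order. You start from the same view. Look at the step: `FC(F)(F)[C:6]([CH2:2][CH2:3][C:4](c1ccccc1)=[CH2:8])=[CH2:5]>>FC(F)(F)[C:6](=[CH2:2])[CH2:5][CH2:8][C:4](c1ccccc1)=[CH2:3]`. The step drawn here, read from left to right, is a Cope rearrangement.

What can you read off the drawing? C6 carries the trifluoromethyl group and a double bond to the methylene end C5. C4 carries the phenyl group and a double bond to the methylene end C8. C2 and C3 are the two methylene carbons linking C6 to C4. Which bonds change? C8-C5 forms and C3-C2 breaks. C4-C3 rises to a double bond and C2-C6 rises to a double bond. C8-C4 drops to a single bond and C6-C5 drops to a single bond. All of this runs round six atoms: C5, C6, C2, C3, C4 and C8. Now compare the two sides of the arrow. The plain structure is the same on both, with a trifluoromethyl group on one double bond and a phenyl group on the other.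

What did the forecaster make of that? The forecaster reasoned that the step should be essentially thermoneutral, because each substituent would still sit on a carbon of a terminal double bond. It expected the transition state to sit centrally on the path. It pictured a chair with two partial bonds of similar length.

How high should the climb be? The forecaster reasoned that the phenyl group on C4 would favour delocalized character at that carbon. That should bring the barrier moderately below that of the unsubstituted parent. The trifluoromethyl group on C6 was expected to have a modest effect.

And the two bonds at the heart of the step? Both C8-C5 and C3-C2 should be stretched and similar. The forecaster thought the phenyl group would make the transition state slightly more open. It expected C8-C5 to be marginally the longer of the two, since the phenyl group would sit beside the forming end.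

Now you can turn to the calculation, starting with the height of the climb. Unless something else is named, an energy here is an electronic energy at PBE0-D3(BJ)/def2-TZVP on geometries from B3LYP-D3(BJ)/def2-SVP in the gas phase, and a barrier is counted from the minimum at the reactant end of the path. For the climb itself, with the saddle point and the minima on both sides kept as optimised at B3LYP-D3(BJ)/def2-SVP, the barrier in electronic energy above the minimum at the reactant end of the path in the gas phase comes to 26.4 kcal/mol at B3LYP-D3(BJ)/def2-SVP, 25.9 kcal/mol at B3LYP-D3(BJ)/6-31G(d), 31.4 kcal/mol at M06-2X/def2-TZVP, 33.6 kcal/mol at ωB97M-V/def2-TZVP and 24.8 kcal/mol at PBE0-D3(BJ)/def2-TZVP. The blind forecast of 28.0 kcal/mol for the barrier in electronic energy above the minimum at the reactant end of the path at PBE0-D3(BJ)/def2-TZVP//B3LYP-D3(BJ)/def2-SVP in the gas phase came out 3.2 kcal/mol too high. The step as a whole comes with a reaction energy in electronic energy between the minima at the two ends of the path at PBE0-D3(BJ)/def2-TZVP//B3LYP-D3(BJ)/def2-SVP in the gas phase that comes to 0.0 kcal/mol.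

Next, go to the geometry, and take the new bond. The optimised structures have C8-C5 measuring 1.55 Å at the product end of the path and C8-C5 measuring 1.78 Å at the transition state. The forecast of 2.14 Å for C8-C5 came out 0.36 Å too long. What about the bond that breaks? Here the optimised structures have C3-C2 measuring 1.55 Å at the reactant end of the path and C3-C2 measuring 1.73 Å at the transition state. The forecast of 2.08 Å for C3-C2 came out 0.35 Å too long. Set the two side by side at the saddle point: C3-C2 at the transition state, 1.73 Å, is shorter than C8-C5, 1.78 Å.

Two further measures come next. The bond orders are of Wiberg's kind, in the IAO basis and the charges are IAO charges, at B3LYP-D3(BJ)/def2-SVP. What do the two carbons that join carry? The reactant has a charge of -0.30 e on C8 at the reactant end of the path and a charge of -0.26 e on C5. The saddle point has a charge of -0.25 e on C8 at the transition state and a charge of -0.23 e on C5.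

Now the bonds of the ring. The saddle point has C8-C5 with a bond order of 0.68 and C3-C2 with a bond order of 0.74. Around C4 stand C4-C3 with a bond order of 1.22 and C8-C4 with a bond order of 1.26. Around C6 stand C2-C6 with a bond order of 1.22 and C6-C5 with a bond order of 1.27.

How far is that along the way? C8-C5 has covered 69% of the way to its product bond order, and C3-C2 has covered 25% of the way to its product bond order. C8-C5 is further along than C3-C2 at the transition state. The path runs in one stage. The two forming and breaking bonds have made 47% of their change in bond order on average at the transition state, and the step has a synchronicity of 0.53 at the transition state. The blind forecast that the transition state would be central holds: the saddle point is central.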